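What sits on and next to the reacting atoms? The step as drawn is `Cl[C:3]1=[C:2](C2OCCO2)[O:10][C:6](=[O:5])[C:4]1=[O:9]>>[O+:5]#[C-:6].Cl[C:3]([C:2](C1OCCO1)=[O:10])=[C:4]=[O:9]`.

The step drawn here, read from left to right, is a loss of carbon monoxide from a furan-2,3-dione to an alpha-oxoketene.

What does the reactant `[O:5]=[C:6]1[O:10][C:2](C2OCCO2)=[C:3](Cl)[C:4]1=[O:9]` hold? Its central ring has five members: C2, C3, C4, C6 and O10. C6 is bonded to O10 and C4 and carries O5 as a carbonyl group. C4 carries O9 as a further carbonyl group. C3 bears a chlorine atom and is double-bonded to C2. C2 bears a dioxolane ring, attached through the carbon between that ring's two oxygens.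

Which bonds break? O10-C6 breaks and C6-C4 breaks. Both lie in the central ring, and both end at C6. C6 and O5 leave as carbon monoxide, `[C-:6]#[O+:5]`, drawn with a triple bond, a positive charge on O5 and a negative charge on C6.

What becomes of the remaining atoms? They make up the open chain `[O:9]=[C:4]=[C:3](Cl)[C:2](=[O:10])C1OCCO1`. O10-C2 rises to a double bond, which makes C2 a ketone carbon. C3-C2 drops to a single bond. C4-C3 rises to a double bond, and C3, C4 and O9 form the ketene unit.

The zero of every barrier is the reactant at its lowest located minimum; one level serves throughout, B3LYP-D3(BJ)/def2-SVP, and the energies are electronic; a solvent model enters by single points alone, on the geometries optimised in the gas phase.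

The barrier of this step is 32.6 kcal/mol in a conductor-like polarizable continuum model of acetonitrile, 34.2 kcal/mol in the SMD (solvation model based on density) continuum model of acetonitrile; that makes a shift of +1.6 kcal/mol.

Across the 368 steps counted in this class, the median of the shifts is +1.2 kcal/mol, and +0.9 kcal/mol to +1.5 kcal/mol is the span of eight in ten; this step belongs to those counted and lies above that span.

For a further step that belongs to this class, the estimate of the barrier in the SMD model of acetonitrile is the value in the conductor-like model of acetonitrile plus 1.2 kcal/mol; the margin that goes with the estimate is 0.3 kcal/mol, the span's greatest distance from the median; such a margin leaves each model's own error aside.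

Worked through for this step, 32.6 kcal/mol plus 1.2 kcal/mol equals 33.8 kcal/mol; computed in the SMD model of acetonitrile, the barrier is 34.2 kcal/mol, a distance of 0.4 kcal/mol, outside the margin; with nothing added the gap would be 1.6 kcal/mol.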